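`Br[C:7](=[CH2:5])[CH:4]=[O:3].C1[CH:6]=[CH:1]1>>Br[C:7]1=[CH:4][O:3][C@@H:1]2C[C@@H:6]2[CH2:5]1`

`CC[C:7](=[CH2:5])[CH:4]=[O:3].C1[CH:6]=[CH:1]1>>CC[C:7]1=[CH:4][O:3][C@@H:1]2C[C@@H:6]2[CH2:5]1`

The two reactions drawn here belong to one class: read from left to right, each is a hetero-Diels-Alder reaction of a heterodiene with an alkene.

The one change between the two structures is the group on C7: a bromine atom in the bromo member, an ethyl group in the ethyl member. In both members the starting molecule is an unsaturated aldehyde, with a chain of four atoms, C5, C7, C4 and O3, that has a carbon-carbon double bond at one end and the carbon-oxygen double bond of the aldehyde at the other. The partner is cyclopropene, whose C6-C1 double bond lies in a three-membered ring. Two bonds form: C5-C6 and O3-C1. C5-C7, C4-O3 and C6-C1 each drop to a single bond, and C7-C4 rises to a double bond. C7 forms neither new bond and sits next to C5, which does. Each product is a six-membered ring of O3, C1, C6, C5, C7 and C4, fused at C6-C1 to the three-membered ring, with the group of its member still on C7.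

All barriers here are electronic energies in the gas phase; for either member a barrier is the height above the separated molecules; no lower barrier is named where the two lie within 1.0 kcal/mol; one set of geometries, from B3LYP-D3(BJ)/def2-SVP, serves both levels. Each member's transition state is the exo one; the endo paths are not compared here.

The bromo member's barrier stands at 14.8 kcal/mol and the ethyl member's at 19.0 kcal/mol at M06-2X/def2-TZVP; the gap is 4.2 kcal/mol, and the lower barrier is the bromo member's.

At ωB97M-V/def2-TZVP one finds a barrier of 14.9 kcal/mol for the bromo member and of 18.8 kcal/mol for the ethyl member: the bromo member has the lower barrier, by 3.9 kcal/mol.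

The change from M06-2X/def2-TZVP to ωB97M-V/def2-TZVP moves the bromo member's barrier by +0.1 kcal/mol and the ethyl member's by -0.2 kcal/mol; the gap between the two, counted as the ethyl member's barrier less the bromo member's, changes from +4.2 kcal/mol to +3.9 kcal/mol, by 0.3 kcal/mol.

With 112 pairs of 141 reactions of this class counted, a gap moves by 0.3 kcal/mol in the median where a barrier moves by 0.4 kcal/mol (sizes alone), and by 0.4 kcal/mol or less in eight pairs of ten; the order that is called at M06-2X/def2-TZVP, in 69 pairs, stands at ωB97M-V/def2-TZVP in 66, is turned round in none and is too close to call in 3; this pair is among those counted.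

As for a further pair of this class, take the gap at M06-2X/def2-TZVP as the estimate of the gap at ωB97M-V/def2-TZVP, usually to within 0.4 kcal/mol; the barriers themselves move somewhat further: 0.4 kcal/mol in the median against 0.3 kcal/mol, less than twice as far; these numbers are on the change of level alone, not on how true either level is.

The gap of this pair moves by 0.3 kcal/mol, which lies within the 0.4 kcal/mol that covers eight cases of ten; the order of the two holds, with the bromo member the lower at M06-2X/def2-TZVP as at ωB97M-V/def2-TZVP.

How often such an estimate holds was counted on some computed cases of the class; for further cases it may hold less often.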